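`COC(=O)[CH:2]=[N+:7]=[N-:6].C[C:9]#[C:8]c1ccco1`

Five atoms make up the ring in which the bonds change: C2, N7, N6, C8 and C9, as drawn in `COC(=O)[CH:2]=[N+:7]=[N-:6].C[C:9]#[C:8]c1ccco1>>COC(=O)[C@@H:2]1[N:7]=[N:6][C:8](c2ccco2)=[C:9]1C`.

The step drawn here, read from left to right, is a 1,3-dipolar cycloaddition of a diazo compound to an alkyne.

On the left, C2 carries the ester group and one hydrogen and is bonded to N7, and N7 is bonded to the terminal nitrogen N6. N7 bears the formal positive charge and N6 the formal negative one. In the other molecule, C9 carries the methyl group, C8 carries the furan ring, and the two are joined by a triple bond.

Two bonds form: C2-C9 and N6-C8. Each new bond joins one end of the diazo unit to one alkyne carbon. N7 stays bonded to C2 and to N6, so the chain of C2, N7 and N6 stays in one piece and the ring closes across C9 and C8. C2-N7 drops to a single bond, and C9-C8 is a double bond in the drawn product. On the right the formal charges are gone. The furan ring and the ester group are drawn alike on both sides.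

Three things are open: where the transition state lies on the path, how high it stands, and how far the two new bonds have come there. Throughout, energies are given in electronic energy at B3LYP-D3(BJ)/def2-SVP in the gas phase and a barrier is counted from the complex of the two partners, unless something else is named. Also, the bond orders are of Wiberg's kind, in the IAO basis and the charges are IAO charges.

Where does the transition state lie? 34% of the stretch of the path in which the bonds change lies before the transition state. The pairs to watch are C2 with C9 and N6 with C8, and at the transition state the point at 34% of the stretch of the path in which the bonds change has an electronic energy at B3LYP-D3(BJ)/def2-SVP in the gas phase of 26.5 kcal/mol above the complex of the two partners, with 2.24 Å for C2-C9 (bond order 0.31), 2.27 Å for N6-C8 (0.27).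

How high is that climb? The calculation puts the step at a barrier of 26.5 kcal/mol in electronic energy above the complex of the two partners at B3LYP-D3(BJ)/def2-SVP in the gas phase. Beside it stands a barrier of 27.9 kcal/mol in electronic energy above the complex of the two partners at ωB97M-V/def2-TZVP//B3LYP-D3(BJ)/def2-SVP in the gas phase.

How far have the two forming bonds come at the transition state? Early or late is judged here by the bond orders: on average the two forming bonds have come 28% of their way at the transition state (early under 40%, late over 60%), which makes it early; the place on the way, in per cent of the stretch, is a second measure.

The path has a single stage. Then the atoms to look at are C2 and C9, N6 and C8: the point at 97% of the stretch of the path in which the bonds change has an electronic energy at B3LYP-D3(BJ)/def2-SVP in the gas phase of 19.4 kcal/mol below the complex of the two partners, with 1.55 Å for C2-C9 (bond order 0.96), 1.58 Å for N6-C8 (0.97).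

At 97% of that stretch the path is not yet at its end: the energy there lies 14.0 kcal/mol above the minimum at the product end of the path. The step has a -33.4 kcal/mol reaction energy in electronic energy between the minima at the two ends of the path at B3LYP-D3(BJ)/def2-SVP in the gas phase.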